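The reactant `C[C:9]1(C)[CH2:4][C:5](=O)[N:2]1c1ccc(C#N)cc1` is built around a four-membered ring of N2, C5, C4 and C9. N2 is the ring nitrogen and carries a benzene ring with a cyano group at the para position. C5, the neighbour of N2 on one side, is a carbonyl carbon, so N2 and C5 form the amide link of the ring. C9, the neighbour of N2 on the other side, bears two methyl groups. C4 is a methylene group between C5 and C9 and bears only its hydrogens. The reaction as drawn is `C[C:9]1(C)[CH2:4][C:5](=O)[N:2]1c1ccc(C#N)cc1>>C[C:9](C)=[CH2:4].N#Cc1ccc([N:2]=[C:5]=O)cc1`. As drawn, from left to right, this step is a [2+2] cycloreversion of a beta-lactam to an alkene and an isocyanate. Two ring bonds break, C4-C5 and C9-N2, and the ring comes apart into two molecules. One of them, the alkene `[CH2:4]=[C:9](C)C`, holds C9 and C4 with the two methyl groups, and C4-C9 rises to a double bond. The other, the isocyanate `N#Cc1ccc([N:2]=[C:5]=O)cc1`, holds N2 and C5 with the benzene ring and the carbonyl oxygen, and N2-C5 rises to a double bond. Each ring atom thus stays bonded to one of its ring neighbours. What the drawings leave open is the sequence of the two bond breakings, the height of the barrier and the position of the transition state.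

For the energies, unless something else is named, barriers are counted from the minimum at the reactant end of the path and given in electronic energy, in the gas phase, at B3LYP-D3(BJ)/def2-SVP. For the bonds, the bond orders are of Wiberg's kind, in the IAO basis and the charges are IAO charges. Attention goes to C4-C5 and C9-N2. In the calculation, at 2% of the stretch of the path in which the bonds change, the electronic energy at B3LYP-D3(BJ)/def2-SVP in the gas phase is 20.6 kcal/mol above the minimum at the reactant end of the path, with C4-C5 at 1.51 Å (bond order 0.95), C9-N2 at 1.72 Å (0.82). Do these two bonds change together or one after the other? Along the path C9-N2 changes before C4-C5. C9-N2 is half changed at 41% of the stretch of the path in which the bonds change, and C4-C5 is half changed at 70% of that stretch. Then, for the same two labels, at 67% of the stretch of the path in which the bonds change, the electronic energy at B3LYP-D3(BJ)/def2-SVP in the gas phase is 46.7 kcal/mol above the minimum at the reactant end of the path, with C4-C5 at 1.82 Å (bond order 0.54), C9-N2 at 2.45 Å (0.08). The point at 67% of that stretch is not the path's end: its energy stands 29.1 kcal/mol above the minimum at the product end of the path. The step has a reaction energy that comes to 17.6 kcal/mol in electronic energy between the minima at the two ends of the path at B3LYP-D3(BJ)/def2-SVP in the gas phase.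

How high is the barrier of the step? The calculation gives a 46.7 kcal/mol barrier in electronic energy above the minimum at the reactant end of the path at B3LYP-D3(BJ)/def2-SVP in the gas phase. The same geometry also carries a 49.7 kcal/mol barrier in electronic energy above the minimum at the reactant end of the path at ωB97M-V/def2-TZVP//B3LYP-D3(BJ)/def2-SVP in the gas phase. Where does the transition state lie? Early or late is judged here by the bond orders: on average the two breaking bonds have come 67% of their way at the transition state (early under 40%, late over 60%), which makes it late; the place on the way, in per cent of the stretch, is a second measure. Which of the two bonds, C4-C5 or C9-N2, has come further at the transition state? At the transition state, C4-C5 is less advanced than C9-N2.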